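Which bonds have to be made and broken in `C/[N+:3]([O-:6])=[CH:5]/c1ccccc1Cl.C[C:1]#[CH:4]>>C[N:3]1[O:6][C:1](C)=[CH:4][C@H:5]1c1ccccc1Cl`?

As drawn, from left to right, this step is a 1,3-dipolar cycloaddition of a nitrone to an alkyne.

Two bonds form. C5-C4 joins the carbon of the nitrone to the terminal carbon of the alkyne, and O6-C1 joins the oxygen of the nitrone to the inner carbon of the alkyne. Nothing breaks outright as drawn. C5-N3 drops to a single bond. C4-C1 is a triple bond in the alkyne and stands as a double bond in the product. N3-O6 is drawn as a single bond on each side of the arrow.

What does the nitrone bring to these atoms? N3 carries a formal positive charge and a methyl group. O6 carries a formal negative charge and is bonded to N3 alone. C5 carries one hydrogen and a phenyl ring, and that ring has a chlorine on the carbon next to the point of attachment, so the chlorine stands two bonds from C5 along the ring.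

What does the alkyne bring? Its two carbons differ. C4 is the terminal one and carries a single hydrogen, while C1 carries a methyl group. As drawn, the carbon with the methyl group goes to the oxygen, and the carbon with the hydrogen goes to C5.

What stands at the end? The product is a neutral molecule with a five-membered ring, which runs from N3 to O6, on to C1, C4 and C5, and back to N3. The formal charges are gone. The methyl group stays on N3, and the other methyl group stays on C1, which is now part of the ring double bond. C5 now has four different neighbours, namely N3, C4, the chlorinated phenyl ring and its hydrogen, and the product is drawn with one configuration at that centre.

What lies between the two ends? At the saddle point, the reacting atoms form a ring of five atoms, and a path runs down from there to the two partners on one side and to the product on the other. How far have C5-C4 and O6-C1 come at that point?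

How far a bond has come means the share that it has made of its change in Wiberg bond order between the path's two ends; energies are electronic, at B3LYP-D3(BJ)/def2-SVP, in the gas phase, counted from the complex of the two partners. The step has a barrier of 18.6 kcal/mol and a reaction energy of -37.7 kcal/mol. The saddle point has C5-C4 at 2.16 Å (bond order 0.35) and O6-C1 at 2.12 Å (bond order 0.31). There the two forming bonds have come 33% of their way on the mean; in its class, 223 steps computed alike, the median is 31% and eight of ten lie between 28% and 33%: this step lies at the upper edge of that span. Of these steps the half with a reaction energy of -43.3 kcal/mol or under has its saddle points at a median of 29%, the other half at 32%: in this class the bonds have come less far at the saddle points of the more downhill steps; this step is of the less downhill half. Beside two other classes computed alike, from the most downhill on, each with its median reaction energy and the median of how far the bonds have come at its saddle points: this step's own class, 223 steps: -43.3 kcal/mol, 31%; 434 steps of the kind a 1,3-dipolar cycloaddition of an azide to an alkene: -21.0 kcal/mol, 35%; 210 steps of the kind a Diels-Alder reaction of an azine with an alkene: -7.0 kcal/mol, 42%. At the more reliable ωB97M-V/def2-TZVP the median reaction energy for the Diels-Alder reaction of an azine with an alkene would be about -13 kcal/mol in place of -7.0 kcal/mol.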